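On seeing `FC(F)(F)[C:1]([CH:6]=[CH2:4])=[CH2:5].c1cc(C[CH:7]=[O:3])co1>>FC(F)(F)[C:1]1=[CH:6][CH2:4][C@H:7](Cc2ccoc2)[O:3][CH2:5]1`, the forecaster thought of a single event that closes a ring. The step drawn here, read from left to right, is a hetero-Diels-Alder reaction of a diene with a heterodienophile. Partner A is `[CH2:4]=[CH:6][C:1](=[CH2:5])C(F)(F)F`, which bears C1, C4, C5 and C6, and partner B is `[O:3]=[CH:7]Cc1ccoc1`, which bears O3 and C7. As drawn, C4 and C5 are the two ends of the diene, and C7 and O3 are the two atoms of the carbonyl group. Two bonds form, C4-C7 and C5-O3, and the product holds a six-membered ring of C1, C6, C4, C7, O3 and C5. In the same step C7-O3, C4-C6 and C1-C5 each drop to a single bond, while C6-C1 rises to a double bond. The trifluoromethyl group stands on C1, and C7 bears the furylmethyl group.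

From these structures the forecaster reasoned that the substituents would work against an easy reaction. It reasoned that the trifluoromethyl group should draw electron density from the diene. A carbonyl group was thought to be an electron-poor and rather unreactive component in an uncatalysed reaction. The forecaster judged that neither component would be well matched to the other. It expected the furylmethyl group to be a spectator, insulated by its methylene. The forecaster concluded that the loss of translational and rotational entropy should push the free energy barrier upward as well.

The geometry came next in that reasoning. The forecaster reasoned that C4 should be the more nucleophilic end of the diene, being remote from the trifluoromethyl group. It reasoned that C7 should be the electrophilic carbon of the carbonyl group. The forecaster expected C4-C7 to be fairly short. It expected C5-O3 to lag and to stay appreciably longer. The forecaster judged that neither bond would be close to its final length, and it concluded that the transition state would be central.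

The calculation begins at the saddle point itself. The path examined is the endo one, and the reacting atoms form a ring of six atoms at its transition state. This structure has a single imaginary frequency of 545i cm-1, and the path has a single stage. The carbon-carbon contact there comes out as C4-C7 measuring 2.07 Å at the transition state. The forecast of 2.05 Å for C4-C7 is 0.02 Å shorter than the calculated value and counts as a hit. The contact to oxygen appears as C5-O3 measuring 1.97 Å: the forecast of 2.40 Å for C5-O3 is 0.43 Å longer than the calculated value. The closed ring has C4-C7 measuring 1.53 Å at the product end of the path and C5-O3 measuring 1.41 Å.

How far have the bonds come at the saddle point? Here by bond order is meant the Wiberg bond order in the IAO basis, by charge the IAO charge, at B3LYP-D3(BJ)/def2-SVP. The bond order of C4-C7 at the transition state, 0.45, and that of C5-O3, 0.40, are about the same. Within the diene the computed values are a C6-C1 bond order of 1.38 at the transition state, a C4-C6 bond order of 1.43 and a C1-C5 bond order of 1.42. The carbonyl group has a C7-O3 bond order of 1.43. C4-C7 makes up 55% of the stretching of the two forming bonds in the imaginary mode, and C5-O3 makes up 45% of the stretching of the two forming bonds in the imaginary mode. The calculation assigns the structure a synchronicity of 0.95 at the transition state. C4-C7 has made 45% of its change in bond order at the transition state, and C5-O3 has made 41% of its change in bond order. On average the two forming bonds stand at 43% of their change in bond order. As to the place of the saddle point on the path, the blind forecast that the transition state would be central holds: the saddle point is central.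

The charges at the reacting atoms come next. The carbonyl carbon appears as C7 with a charge of 0.28 e at the reactant end of the path and C7 with a charge of 0.18 e at the transition state. Its oxygen appears as O3 with a charge of -0.39 e at the reactant end of the path and O3 with a charge of -0.43 e at the transition state. One diene end has C4 with a charge of -0.27 e at the reactant end of the path and C4 with a charge of -0.29 e at the transition state. The other has C5 with a charge of -0.23 e at the reactant end of the path and C5 with a charge of -0.12 e at the transition state.

Energies enter at this point, and the level is B3LYP-D3(BJ)/def2-TZVP//B3LYP-D3(BJ)/def2-SVP in the gas phase, the energies are given in free energy (low modes after Grimme, 1 atm) and a barrier is counted from the separated molecules, unless something else is named. The frontier orbitals of the two molecules are a natural place to start. Partner A has the HOMO of partner A at -7.2 eV at B3LYP-D3(BJ)/def2-SVP and the LUMO of partner A at -1.6 eV at B3LYP-D3(BJ)/def2-SVP. Partner B has the HOMO of partner B at -6.5 eV at B3LYP-D3(BJ)/def2-SVP and the LUMO of partner B at -0.8 eV at B3LYP-D3(BJ)/def2-SVP. The gap from the HOMO of partner A to the LUMO of partner B at B3LYP-D3(BJ)/def2-SVP, 6.3 eV, is larger than the gap from the HOMO of partner B to the LUMO of partner A at B3LYP-D3(BJ)/def2-SVP, 4.9 eV. The cost of reaching the saddle geometry is the next question. The electronic distortion energy of partner A at B3LYP-D3(BJ)/def2-SVP in the gas phase, 25.9 kcal/mol, is larger than that of partner B, 14.2 kcal/mol. Against that cost stands an electronic interaction energy of -24.4 kcal/mol between the two distorted partners at the transition state at B3LYP-D3(BJ)/def2-SVP in the gas phase. The 25.9 kcal/mol of electronic energy to distort partner A, the 14.2 kcal/mol of electronic energy to distort partner B and the electronic interaction energy of -24.4 kcal/mol between them add up to the barrier of 15.7 kcal/mol in electronic energy above the separated molecules at B3LYP-D3(BJ)/def2-SVP in the gas phase. The step from end to end has a reaction energy that comes to -4.0 kcal/mol between the separate, relaxed molecules of the two sides, in free energy (low modes after Grimme, 1 atm) at B3LYP-D3(BJ)/def2-TZVP//B3LYP-D3(BJ)/def2-SVP in the gas phase. The saddle point itself carries a barrier of 37.3 kcal/mol above the separated molecules, in free energy (low modes after Grimme, 1 atm) at B3LYP-D3(BJ)/def2-TZVP//B3LYP-D3(BJ)/def2-SVP in the gas phase. The blind forecast of 34.0 kcal/mol for the barrier in free energy (low modes after Grimme, 1 atm) above the separated molecules at B3LYP-D3(BJ)/def2-TZVP//B3LYP-D3(BJ)/def2-SVP in the gas phase lies 3.3 kcal/mol under the calculated value. For steps of this kind the more reliable ωB97M-V/def2-TZVP puts the reaction energy about 8 kcal/mol lower than B3LYP-D3(BJ)/def2-TZVP does, which would make it about -12 kcal/mol in free energy for this step.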